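Start with what sits where. The diene `Cl[C:5]([CH:1]=[CH2:4])=[CH2:9]` has its chlorine on C5, an inner carbon, and C1 is the other inner carbon, bearing only hydrogen. Its two ends are the methylene carbons C4 and C9, with C9 bonded directly to the chlorine-bearing C5. The alkene `COC(=O)[CH:7]=[CH2:8]` has the ester group on C7, and C8 is its bare methylene end. Whichever way the two meet, C1-C5 rises to a double bond, C4-C1 drops to a single bond, and C5-C9 drops to a single bond. On the alkene, the carbon-carbon double bond between C7 and C8 drops to a single bond too.

The fork lies in which diene end meets which alkene carbon. On the para paths C4-C7 forms and C9-C8 forms, and both give `COC(=O)[C@@H:7]1[CH2:4][CH:1]=[C:5](Cl)[CH2:9][CH2:8]1`, with the chlorine and the ester group on opposite carbons of the new six-membered ring. On the meta paths C4-C8 forms and C9-C7 forms, giving `COC(=O)[C@H:7]1[CH2:8][CH2:4][CH:1]=[C:5](Cl)[CH2:9]1` on the endo meta path and `COC(=O)[C@@H:7]1[CH2:8][CH2:4][CH:1]=[C:5](Cl)[CH2:9]1` on the exo meta path, with C9 standing between the carbon bearing the chlorine and the carbon bearing the ester group. These two drawings are mirror images, and each meta path gives both enantiomers. Each pairing comes in an endo and an exo shape, and at all four transition states the reacting atoms form a ring of six atoms, with the diene s-cis. Four names to keep apart, then: exo para, endo meta, exo meta, endo para.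

The forecaster reasoned that the ester group would drain electron density from the alkene and make C8 the more electron-poor end. It reasoned, probably mistakenly, that the chlorine on C5 would push electron density toward C4 and make that the richer end of the diene; the chlorine's lone pair donates toward C9 instead. The forecaster expected that the better match would pair C4 with C7 and C9 with C8, and that the meta pairing would sit above it in energy. It thought that the endo shape would lower the barrier slightly through overlap of the carbonyl with the diene system. The forecaster judged that the regiochemical effect would be the larger of the two. The forecaster expected that both para paths would come ahead of both meta paths, with the endo path first within each pair and the exo meta path last.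

Energies are given in electronic energy at ωB97M-V/def2-TZVP//B3LYP-D3(BJ)/def2-SVP in the gas phase, unless something else is named, and a barrier is counted from the separated molecules. The blind forecast that the barriers would rise in the order the endo para path, the exo para path, the endo meta path and the exo meta path stays open: the calculation does not settle it: in rising order of the barrier in electronic energy above the separated molecules at ωB97M-V/def2-TZVP//B3LYP-D3(BJ)/def2-SVP in the gas phase: the exo para path, 16.7 kcal/mol, and the endo meta path, 17.0 kcal/mol, and the endo para path, 17.0 kcal/mol, and the exo meta path, 17.2 kcal/mol, about the same.

Setting two of the paths side by side, the barrier in electronic energy above the separated molecules at ωB97M-V/def2-TZVP//B3LYP-D3(BJ)/def2-SVP in the gas phase of the exo para path and that of the endo meta path lie 0.3 kcal/mol apart, which counts as about the same. The exo para path and the endo meta path lie too close to name a winner. Within the para pairing, the barrier in electronic energy above the separated molecules at ωB97M-V/def2-TZVP//B3LYP-D3(BJ)/def2-SVP in the gas phase of the endo para path and that of the exo para path lie 0.3 kcal/mol apart, which counts as about the same. Across both the shape and the pairing, the barrier in electronic energy above the separated molecules at ωB97M-V/def2-TZVP//B3LYP-D3(BJ)/def2-SVP in the gas phase of the exo meta path and that of the exo para path lie 0.5 kcal/mol apart, which counts as about the same. The whole series spans a range of 0.5 kcal/mol between the lowest and the highest value of the barrier in electronic energy above the separated molecules at ωB97M-V/def2-TZVP//B3LYP-D3(BJ)/def2-SVP in the gas phase in the series.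

Now the saddle points, where the two new bonds can be read within each path. By bond order is meant the Wiberg bond order in the IAO basis, by charge the IAO charge, at B3LYP-D3(BJ)/def2-SVP. The transition state is early in all four paths. Take the para bonds, C4-C7 and C9-C8, on the exo path. C4-C7 at the transition state of the exo para path, 2.48 Å, is longer than C9-C8, 2.09 Å, and C9-C8 is further along than C4-C7 at the transition state of the exo para path. The endo para saddle point has the same two bonds to look at. C4-C7 at the transition state of the endo para path, 2.46 Å, is longer than C9-C8, 2.11 Å, and at the transition state of the endo para path, C4-C7 is less advanced than C9-C8. On the meta paths the bonds to read are C4-C8 and C9-C7. C9-C7 at the transition state of the endo meta path, 2.40 Å, is longer than C4-C8, 2.14 Å. C9-C7 at the transition state of the exo meta path, 2.41 Å, is longer than C4-C8, 2.13 Å.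

Turning to the products, in rising order of the reaction energy in electronic energy between the separate, relaxed molecules of the two sides at ωB97M-V/def2-TZVP//B3LYP-D3(BJ)/def2-SVP in the gas phase: the endo para path, -48.2 kcal/mol, and the exo para path, -48.2 kcal/mol, and the endo meta path, -48.0 kcal/mol, and the exo meta path, -48.0 kcal/mol, about the same.

For a second look at the same four saddle points, there is a barrier of 10.0 kcal/mol in electronic energy above the separated molecules at B3LYP-D3(BJ)/def2-SVP in the gas phase on the exo para path. Alongside it stands a barrier of 9.8 kcal/mol in electronic energy above the separated molecules at B3LYP-D3(BJ)/def2-SVP in the gas phase on the endo meta path. Then comes a barrier of 10.9 kcal/mol in electronic energy above the separated molecules at B3LYP-D3(BJ)/def2-SVP in the gas phase on the exo meta path. And there is a barrier of 10.1 kcal/mol in electronic energy above the separated molecules at B3LYP-D3(BJ)/def2-SVP in the gas phase on the endo para path.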